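Student: What happens to this ylide when it closes to a ring?

Tutor: Where between the open chain and the ring does the transition state lie, and how high is the climb to reach it? We begin with the drawing: `C[N+:2]([C-:9](c1cccc(Cl)c1)[CH:4]=[CH2:6])=[CH2:7]>>C[N:2]1[C:9](c2cccc(Cl)c2)=[CH:4][CH2:6][CH2:7]1`.

The step drawn here, read from left to right, is a 1,5-electrocyclisation of a C-vinyl azomethine ylide.

Read the left side atom by atom. N2 carries a methyl group, a single bond to C9 and a double bond to the methylene end C7, and it bears the formal positive charge. C9 bears the formal negative charge and an aryl ring with chlorine in the meta position. C9 is also joined to C4, which is double-bonded to the second methylene end, C6. So the chain runs C7, N2, C9, C4, C6, with a methylene carbon at each end. On the right side those two ends are bonded to each other, and the new ring holds five atoms: N2, C9, C4, C6 and C7. Both formal charges are gone there.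

One convention before we follow the bonds: by bond order is meant the Wiberg bond order in the IAO basis, by charge the IAO charge, at B3LYP-D3(BJ)/def2-SVP.

Now compare the two sides. C7-C6 forms. C9-C4 rises to a double bond. C4-C6 drops to a single bond, and so does N2-C7. That is a good deal of change for one elementary step. Does it all happen in one stretch of the path, or does the path pause on the way? The path has a single stage.

Next, the saddle point itself. How close have the two methylene ends come? The optimised structure has C7-C6 at 2.45 Å at the transition state, against C7-C6 at 1.54 Å at the product end of the path. How much of a bond is that? The saddle point carries C7-C6 with a bond order of 0.41 at the transition state. C7-C6 has covered 31% of the way to its product bond order.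

And where do the other three bonds stand at that point? Here we find C9-C4 with a bond order of 1.43, N2-C7 with a bond order of 1.31 and C4-C6 with a bond order of 1.48.

Do the two methylene ends change their charge on the way up? For one end the calculation has a charge of -0.29 e on C7 at the reactant end of the path and a charge of -0.24 e on C7 at the transition state. For the other end it has a charge of -0.35 e on C6 at the reactant end of the path and a charge of -0.35 e on C6 at the transition state.

As for the place between chain and ring, this is an early transition state.

That leaves the energies. Barriers are counted from the reactant at its lowest located minimum; unless something else is named they are given in enthalpy, in the gas phase, at ωB97M-V/def2-TZVP//B3LYP-D3(BJ)/def2-SVP. The climb comes out as an 8.5 kcal/mol barrier in enthalpy above the reactant at its lowest located minimum at ωB97M-V/def2-TZVP//B3LYP-D3(BJ)/def2-SVP in the gas phase. And where does the step end? The ring closure finishes with a reaction energy of -44.8 kcal/mol in enthalpy between the separate, relaxed molecules of the two sides at ωB97M-V/def2-TZVP//B3LYP-D3(BJ)/def2-SVP in the gas phase.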